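`C[C@@:4](N)([O:3]O)[CH2:2][CH2:6]O`

The ring of four reacting atoms at the saddle point, C4, O3, C6 and C2, is where all the bonds of this step change: `C[C@@:4](N)([O:3]O)[CH2:2][CH2:6]O>>C[C:4](N)=[CH2:2].O[O:3][CH2:6]O`. This step is classed by the bonds that change in it: a carbon-oxygen bond forms, a carbon-carbon bond breaks, a carbon-oxygen bond breaks and a carbon-carbon single bond becomes a double bond; the other members are steps that start from one molecule, taken from two public data sets and computed anew, that share this pattern. Of a structure only the changing bonds, and which of them have an atom in common, decide on membership; 10 non-hydrogen atoms is the largest member's size.

The starting material is a single open-chain molecule, a hydroperoxide. C4 is a stereocentre and carries four different groups: a methyl group, an amino group, the hydroperoxy group through O3, and a two-carbon chain through C2. That chain runs from the methylene carbon C2 to the methylene carbon C6, and C6 carries a hydroxyl group. On the drawing, O3 and C6 are linked through C4 and C2. One bond forms and two break. C6-O3 forms, which joins the peroxide oxygen to the end of the chain. C2-C6 breaks, which separates the two methylene carbons. C4-O3 breaks, which takes the peroxide off the stereocentre. C4-C2 rises to a double bond. Two molecules come from the one: the alkene `[CH2:2]=[C:4](C)N`, where C4 bears its methyl and amino groups and a double bond to C2, now a terminal methylene, and the peroxide `O[CH2:6][O:3]O`, where C6 bears its hydroxyl group and the peroxide through O3.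

In this class one molecule passes through the saddle point; level, geometries and harmonic frequencies: B3LYP-D3(BJ)/def2-SVP, gas phase; both barriers count from the minimum at the reactant end of the path. Zero-point energy is what a molecule's vibrations keep at absolute zero; a barrier takes in its change from starting point to saddle point. This step's barrier goes from 88.6 kcal/mol in electronic energy to 84.9 kcal/mol with zero-point energy: by -3.7 kcal/mol. Over 325 counted steps of the class: a median correction of -3.1 kcal/mol, -4.3 kcal/mol to -2.0 kcal/mol for four in five; this step's correction lies inside that range. Taking 3.1 kcal/mol off the electronic barrier of each of these steps gave the one with zero-point energy to within 1.2 kcal/mol in at least four cases in five: the margin to keep. For this step the median correction gives 85.5 kcal/mol, the computed barrier 84.9 kcal/mol: a gap of 0.6 kcal/mol, inside the margin.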